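The two bonds that have to be made in `CS(=O)(=O)[C:3]([CH:2]=[CH2:9])=[CH2:4].C1CC([CH:1]=[O:5])C1>>CS(=O)(=O)[C:3]1=[CH:2][CH2:9][O:5][C@H:1](C2CCC2)[CH2:4]1` are C4-C1 and C9-O5, and the drawn reaction breaks none outright. Alongside them, the drawing shows four further changes of bond type on the way to the product. C4-C3 drops to a single bond, C2-C9 drops to a single bond, and C1-O5 drops to a single bond. C3-C2 rises to a double bond.

The diene is `CS(=O)(=O)[C:3]([CH:2]=[CH2:9])=[CH2:4]`, a chain of four carbons, C4, C3, C2 and C9, with a methylsulfonyl group on C3. The other reactant here is the aldehyde `C1CC([CH:1]=[O:5])C1`, whose carbonyl carbon is C1 and whose oxygen is O5. C4 bonds to C1 at one end of the diene and C9 bonds to O5 at the other. The product `CS(=O)(=O)[C:3]1=[CH:2][CH2:9][O:5][C@H:1](C2CCC2)[CH2:4]1` therefore carries a new ring of six atoms: C1, C4, C3, C2, C9 and O5. In that ring C3 keeps the methylsulfonyl group and stands in the double bond to C2.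

The diene is the same throughout the series. Only the aldehyde changes, and the group that varies sits on C1 itself, one of the atoms that takes up a new bond. Beside the cyclobutyl member stand the 3-fluorophenyl member, `[O:5]=[CH:1]c1cccc(F)c1`, the propyl member, `CCC[CH:1]=[O:5]`, and the 2-chlorophenyl member, `[O:5]=[CH:1]c1ccccc1Cl`. As drawn, these fall into two pairs. In the cyclobutyl and propyl members, C1 is bonded to a saturated carbon, which belongs to a four-membered ring in the one case and to an open chain in the other. In the 3-fluorophenyl and 2-chlorophenyl members, C1 is bonded to a carbon of a benzene ring that bears one halogen atom. The chlorine stands on the ring carbon next to the one bonded to C1. The fluorine stands with one ring carbon between its own carbon and the one bonded to C1. In the product `CS(=O)(=O)[C:3]1=[CH:2][CH2:9][O:5][C@@H:1](c2ccccc2Cl)[CH2:4]1`, C1 is a ring carbon bonded to O5 and C4, and it still carries the 2-chlorophenyl group.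

The drawings leave several matters open. How high is the barrier in each member? Does the reaction energy go with it? And what do the two pairs look like at the saddle point itself?

Unless something else is named, an energy here is an electronic energy at ωB97M-V/def2-TZVP on geometries from B3LYP-D3(BJ)/def2-SVP in the gas phase and a barrier is counted from the separated molecules. One comparison puts a saturated group beside a halogen-bearing ring: the barrier in electronic energy above the separated molecules at ωB97M-V/def2-TZVP//B3LYP-D3(BJ)/def2-SVP in the gas phase for the cyclobutyl member, 22.5 kcal/mol, and that for the 3-fluorophenyl member, 23.2 kcal/mol, are about the same. The two remaining members make the second comparison: the barrier in electronic energy above the separated molecules at ωB97M-V/def2-TZVP//B3LYP-D3(BJ)/def2-SVP in the gas phase for the propyl member, 23.8 kcal/mol, is higher than that for the 2-chlorophenyl member, 20.6 kcal/mol. Across the four groups on C1, the calculation has a range of 3.2 kcal/mol between the lowest and the highest value of the barrier in electronic energy above the separated molecules at ωB97M-V/def2-TZVP//B3LYP-D3(BJ)/def2-SVP in the gas phase in the series.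

Now the reaction energies. In rising order of the reaction energy in electronic energy between the separate, relaxed molecules of the two sides at ωB97M-V/def2-TZVP//B3LYP-D3(BJ)/def2-SVP in the gas phase: the cyclobutyl member, -32.5 kcal/mol; the 2-chlorophenyl member, -30.3 kcal/mol, and the propyl member, -29.8 kcal/mol, about the same; the 3-fluorophenyl member, -28.4 kcal/mol.

Does the reaction energy go along with the barrier here?

Among the four members, in two of the three pairs that differ in both, the lower barrier in electronic energy above the separated molecules at ωB97M-V/def2-TZVP//B3LYP-D3(BJ)/def2-SVP in the gas phase goes with the lower reaction energy between the separate, relaxed molecules of the two sides, in the other one with the higher: the two do not go one way together; in one further pair the barrier differs though the reaction energy does not.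

The geometry of the saddle point comes next. The bond orders are of Wiberg's kind, in the IAO basis and the charges are IAO charges, at B3LYP-D3(BJ)/def2-SVP. How far apart do the atoms of each new bond stand? For the two members with a saturated carbon on C1, the optimised structures have C4-C1 at 2.10 Å and C9-O5 at 1.93 Å at the transition state of the cyclobutyl member, and C4-C1 at 2.11 Å and C9-O5 at 1.92 Å at the transition state of the propyl member. The two members with a benzene ring on C1 come out with C4-C1 at 2.14 Å and C9-O5 at 1.89 Å at the transition state of the 3-fluorophenyl member, and C4-C1 at 2.14 Å and C9-O5 at 1.89 Å at the transition state of the 2-chlorophenyl member.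

Where on the path do these structures stand? Along the reaction path, the transition state is central in all four members. Which of the two new bonds has come further in each case? At the transition state of the cyclobutyl member, C4-C1 and C9-O5 are about equally far along, and C9-O5 and C4-C1 are about equally far along at the transition state of the 3-fluorophenyl member. In the remaining pair, C9-O5 and C4-C1 are about equally far along at the transition state of the propyl member, and at the transition state of the 2-chlorophenyl member, C9-O5 and C4-C1 are about equally far along.

One atom remains to be asked about, the carbon that bears the varied group. What charge does C1 carry at the saddle point? For the two members with a saturated carbon there, the calculation finds a charge of 0.18 e on C1 at the transition state of the cyclobutyl member and a charge of 0.18 e on C1 at the transition state of the propyl member. The two members with a benzene ring there show a charge of 0.16 e on C1 at the transition state of the 3-fluorophenyl member and a charge of 0.15 e on C1 at the transition state of the 2-chlorophenyl member.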